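Which bonds change in the reaction `N#CC[C:10]1(CC#N)[CH:7]=[CH:9][CH:3]=[CH:2][CH2:1][S:4]1(=O)=O>>N#CC[C:10](CC#N)=[CH:7]/[CH:9]=[CH:3]\[CH:2]=[CH2:1].O=[S:4]=O`, and how high is the barrier of this step? S4, the sulfonyl sulfur, bears two oxygen atoms, each by a double bond, and has two carbon neighbours in the ring, C10 and C1. C10 is a quaternary carbon: besides S4 and the ring carbon C7 it carries two cyanomethyl groups, each with a methylene carbon between C10 and the cyano group. C1 is a ring methylene carbon with two hydrogens, joined to S4 and to C2. The ring of `N#CC[C:10]1(CC#N)[CH:7]=[CH:9][CH:3]=[CH:2][CH2:1][S:4]1(=O)=O` has seven atoms, and its other four carbons, C7, C9, C3 and C2, each carry one hydrogen and make up a conjugated diene, with double bonds C7-C9 and C3-C2 joined by the single bond C9-C3. As drawn, from left to right, this step is a cheletropic loss of sulfur dioxide from a 2,7-dihydrothiepine 1,1-dioxide to a hexa-1,3,5-triene whose middle double bond is cis along the chain. Two bonds break, C10-S4 and C1-S4, and S4 departs with its two oxygen atoms as `O=S=O`. C10-C7, C9-C3 and C2-C1 each rise to a double bond, and C7-C9 and C3-C2 each drop to a single bond. In the open chain `[CH2:1]=[CH:2]/[CH:3]=[CH:9]\[CH:7]=[C:10](CC#N)CC#N`, C10 is now a doubly bonded carbon bearing both cyanomethyl groups, and C1 is a terminal methylene end. On geometries from B3LYP-D3(BJ)/def2-SVP throughout: electronic energies in the gas phase, with barriers from the reactant at its lowest located minimum. Between B3LYP-D3(BJ)/def2-SVP and ωB97M-V/def2-TZVP this step's barrier moves by +15.6 kcal/mol: from 19.4 kcal/mol to 35.0 kcal/mol. The class's own record, 109 steps computed alike: a median move of +16.9 kcal/mol, eight of ten from +16.1 kcal/mol to +17.3 kcal/mol: this step lies under the lower end of that span. The rule to carry over to a next step of this class computed alike: barrier at B3LYP-D3(BJ)/def2-SVP plus the class's median gives the barrier at ωB97M-V/def2-TZVP, within 0.8 kcal/mol for eight of ten or more of the steps counted. Left as it stands, this step's 19.4 kcal/mol at B3LYP-D3(BJ)/def2-SVP lies 15.6 kcal/mol from its barrier at ωB97M-V/def2-TZVP; the class's median added gives a sum of 36.3 kcal/mol, 1.3 kcal/mol away: outside the allowance. This step belongs to the 109 steps counted.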